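In `O=CC[OH:6]` the hydroxyl oxygen O6 carries the hydrogen H6 and stands on a methylene carbon that bears an aldehyde group, while in acetic acid, `[CH3:3][C:2](=O)O`, the carbonyl carbon C2 carries a doubly bonded oxygen, a hydroxyl group and the methyl carbon C3. The reaction as drawn is `O=CC[OH:6].O=[C:2](O)[CH3:3]>>O=CC[O:6][C:2](=O)O.[CH4:3]`. In this step, as in every member of its class, a carbon-hydrogen bond forms, a carbon-oxygen bond forms, a carbon-carbon bond breaks and a hydrogen-oxygen bond breaks; the members are steps that start from two molecules, all from a public data set and recomputed here. In the steps of one class the same bonds change and the same ones share an atom; the members have at most 10 non-hydrogen atoms. O6-H6 breaks and H6-C3 forms, which hands the hydrogen of the alcohol to the methyl carbon. C3-C2 breaks and O6-C2 forms in the same step, which takes the methyl carbon off the carbonyl carbon of the acid and puts the alcohol oxygen in its place. At the saddle point O6, H6, C3 and C2 make up a ring of four atoms, with H6 between O6 and C3 and with C2 between C3 and O6. The new molecules are methane, `[CH4:3]`, in which C3 now bears four hydrogens, and a monoester of carbonic acid, `O=CC[O:6][C:2](=O)O`, in which C2 bears three oxygens and O6 links C2 to the methylene carbon. Counted from the separated molecules: electronic energies, gas phase, geometries from B3LYP-D3(BJ)/def2-SVP throughout. 70.7 kcal/mol at B3LYP-D3(BJ)/def2-SVP, 78.5 kcal/mol at ωB97M-V/def2-TZVP: this step's barrier moves by +7.8 kcal/mol between the two. For that change the class's median is +8.8 kcal/mol over 69 steps computed alike; eight of ten lie between +6.8 kcal/mol and +10.3 kcal/mol; this step lies inside that span. In eight of ten or more of these steps the class's median, added to the barrier at B3LYP-D3(BJ)/def2-SVP, gave the barrier at ωB97M-V/def2-TZVP to within 2.0 kcal/mol: on a next step of the class computed alike allow for that much. Taken as it is, this step's barrier at B3LYP-D3(BJ)/def2-SVP misses the one at ωB97M-V/def2-TZVP by 7.8 kcal/mol; with the median added it reads 79.5 kcal/mol and misses by 1.0 kcal/mol: within the allowance. This step is one of the 69 steps counted.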